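The bonds to make and break come straight off the drawing, `COC(OC)[C:9]#[N+:5][CH-:8][C:1](OC)=[CH2:3]>>COC(OC)[C:9]1=[N:5][CH:8]=[C:1](OC)[CH2:3]1`. C9-C3 is the one new bond, and the drawing shows no bond that breaks outright. The other changes are changes of bond order: C9-N5 drops from a triple to a double bond, C8-C1 rises to a double bond and C1-C3 drops to a single bond. In the reactant the chain C9, N5, C8, C1, C3 is open, with C9 and C3 as its two ends, so the new bond closes it. N5 carries the formal plus charge and C8 the formal minus charge, and the product shows neither. C1 keeps its methoxy group, and C9 keeps the carbon with its two methoxy groups. The product `COC1=CN=C(C(OC)OC)C1` has a ring of five atoms.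

The step drawn here, read from left to right, is a 1,5-electrocyclisation of a C-vinyl nitrile ylide.

The saddle point and the minima on both sides were optimised at B3LYP-D3(BJ)/def2-SVP in the gas phase, and every other level here is a single point on those geometries. How high is the barrier for this one step? How far apart do the numbers lie when other levels are laid over that set of geometries? And what does the dispersion term contribute by itself?

In what follows, energies are given in electronic energy at B3LYP-D3(BJ)/def2-SVP in the gas phase and a barrier is counted from the reactant at its lowest located minimum, unless something else is named. The step itself faces a 13.0 kcal/mol barrier at B3LYP-D3(BJ)/def2-SVP in the gas phase, in electronic energy, above the reactant at its lowest located minimum. Next come the two levels that leave the dispersion term off, one basis set after the other. The first single point gives a 13.4 kcal/mol barrier at B3LYP/6-31G(d)//B3LYP-D3(BJ)/def2-SVP in the gas phase, in electronic energy, above the reactant at its lowest located minimum. Its neighbour gives a 14.8 kcal/mol barrier at B3LYP/def2-SVP//B3LYP-D3(BJ)/def2-SVP in the gas phase, in electronic energy, above the reactant at its lowest located minimum. Then come two other functionals. One of them yields a 12.1 kcal/mol barrier at PBE0-D3(BJ)/def2-TZVP//B3LYP-D3(BJ)/def2-SVP in the gas phase, in electronic energy, above the reactant at its lowest located minimum. The remaining one comes out at a 13.3 kcal/mol barrier at ωB97X-D/def2-SVP//B3LYP-D3(BJ)/def2-SVP in the gas phase, in electronic energy, above the reactant at its lowest located minimum.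

Now the energy of the whole step, reactant to product, in the same order. At the geometry's own level the step has a reaction energy of -41.6 kcal/mol at B3LYP-D3(BJ)/def2-SVP in the gas phase, in electronic energy, between the reactant and the product, each at its lowest located minimum. Of the two levels that leave the dispersion term off, one gives a reaction energy of -42.8 kcal/mol at B3LYP/6-31G(d)//B3LYP-D3(BJ)/def2-SVP in the gas phase, in electronic energy, between the reactant and the product, each at its lowest located minimum. Its neighbour gives a reaction energy of -40.8 kcal/mol at B3LYP/def2-SVP//B3LYP-D3(BJ)/def2-SVP in the gas phase, in electronic energy, between the reactant and the product, each at its lowest located minimum. Of the two other functionals, one yields a reaction energy of -47.3 kcal/mol at PBE0-D3(BJ)/def2-TZVP//B3LYP-D3(BJ)/def2-SVP in the gas phase, in electronic energy, between the reactant and the product, each at its lowest located minimum. The remaining one comes out at a reaction energy of -48.8 kcal/mol at ωB97X-D/def2-SVP//B3LYP-D3(BJ)/def2-SVP in the gas phase, in electronic energy, between the reactant and the product, each at its lowest located minimum.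

Each barrier can now be set beside the value from the geometry's own level. For the first single point, from B3LYP-D3(BJ)/def2-SVP to B3LYP/6-31G(d)//B3LYP-D3(BJ)/def2-SVP the barrier, counted from the reactant at its lowest located minimum, moves by 0.4 kcal/mol: the two values count as about the same; both barriers are in electronic energy in the gas phase. For the dispersion term by itself, at B3LYP-D3(BJ)/def2-SVP, in electronic energy, the D3(BJ) dispersion term lowers the barrier, counted from the reactant at its lowest located minimum, by 1.8 kcal/mol. Turning to the other functionals, from B3LYP-D3(BJ)/def2-SVP to PBE0-D3(BJ)/def2-TZVP//B3LYP-D3(BJ)/def2-SVP the barrier, counted from the reactant at its lowest located minimum, moves by 0.9 kcal/mol: the two values count as about the same; both barriers are in electronic energy in the gas phase. And for the final level, from B3LYP-D3(BJ)/def2-SVP to ωB97X-D/def2-SVP//B3LYP-D3(BJ)/def2-SVP the barrier, counted from the reactant at its lowest located minimum, moves by 0.3 kcal/mol: the two values count as about the same; both barriers are in electronic energy in the gas phase.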